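The groups on the reacting atoms can be read straight off the drawing of the reaction: `COC(=O)C[N-:2]/[N+:9](C)=[N:3]/C.C[CH:1]=[CH2:6]>>COC(=O)C[N:2]1[N:9](C)[N:3](C)[C@H:1](C)[CH2:6]1`. As drawn, from left to right, this step is a 1,3-dipolar cycloaddition of an azimine to an alkene. The azimine is `C/[N:3]=[N+:9](\C)[N-:2]CC(=O)OC`, a chain of three nitrogens, N2, N9 and N3, with a methyl group on N9 and another on N3. N2 carries the formal negative charge, N9 the formal positive charge, and N9 and N3 are joined by a double bond. On N2 sits a methylene group, and that methylene carries a methyl ester, so the ester carbonyl carbon stands one carbon away from the reacting nitrogen. The alkene is propene, `[CH2:6]=[CH:1]C`. Its double bond runs between C1 and C6. C1 carries a methyl group and one hydrogen, and C6 is a methylene end with two hydrogens.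

Now the step itself. N3, the nitrogen with the methyl group, bonds to C1, the alkene carbon with the methyl group: N3-C1 forms. N2, the nitrogen with the ester arm, bonds to the methylene end: N2-C6 forms. Those are the two new bonds, and both arise in the same step. N3-N9 drops to a single bond, and C1-C6 drops to a single bond. N9-N2 is drawn single in both structures. The formal charges on N2 and N9 are gone in the product, `COC(=O)C[N:2]1[CH2:6][C@@H:1](C)[N:3](C)[N:9]1C`. Its ring runs from N2 through N9, N3, C1 and C6 back to N2, and it holds three nitrogens and two carbons. Every ring nitrogen keeps the group it came with: methyl on N9, methyl on N3, the ester arm on N2. C1 keeps its methyl group and is drawn as a stereocentre, and C6 is a ring methylene. Methyl groups thus sit on three neighbouring ring atoms, N9, N3 and C1, and the ester arm sits on the remaining nitrogen. At the saddle point the reacting atoms N2, N9, N3, C1 and C6 form a ring of five atoms, and the shape there is exo. The question for this step is how far N3-C1 and N2-C6 have come at that saddle point.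

At B3LYP-D3(BJ)/def2-SVP in the gas phase: electronic energies, counted from the complex of the two partners; a bond's progress is the share made of its change in Wiberg bond order between the path's two ends. The step has a barrier of 13.5 kcal/mol and a reaction energy of -28.4 kcal/mol. At the saddle point N3-C1 measures 2.13 Å (bond order 0.37) and N2-C6 measures 2.12 Å (bond order 0.38). On the mean the two forming bonds have come 39% of their way at the saddle point; the 45 steps of its class computed alike show a median of 39%, eight of ten between 35% and 41%: this step lies inside that span. Up to a reaction energy of -26.9 kcal/mol, their median, these steps make up the more downhill half, with saddle points at a median of 38%; the other half at 40%: in this class the bonds have come less far at the saddle points of the more downhill steps; this step is of the more downhill half. Taken class by class, 87 classes computed alike: the classes' saddle points lie at a median of 27% in the third with the most downhill median reaction energies (-107.9 kcal/mol to -31.5 kcal/mol), 39% in the middle third, 51% in the third at the uphill end (-9.5 kcal/mol to +39.7 kcal/mol); this step's class, at -26.9 kcal/mol, belongs to the middle third; for related steps textbooks know this direction, the more downhill the earlier the saddle point, as the Hammond postulate. In this step's class the bonds have come within 4 points of the class's median in eight of ten or more of the steps: so much to allow for on a next step of the class; less far the more downhill that next step is.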